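Which bonds, named by their atom labels, have to be made and broken in `c1cc([C:9]([CH:10]=[C:7]=[O:4])=[O:3])ccn1.C[C:1]#[CH:2]>>C[c:1]1[o:3][c:9](-c2ccncc2)[cH:10][c:7](=[O:4])[cH:2]1`, and what sits at the reacting atoms? As drawn, from left to right, this step is a [4+2] cycloaddition of an alpha-oxoketene with an alkyne to a 4H-pyran-4-one. O3-C1 and C7-C2 form, and these two are the new bonds on the product side. No pair of bonded atoms comes apart completely as drawn; the other drawn changes are changes of bond order. Two molecules stand on the left. In one of them, `[O:4]=[C:7]=[CH:10][C:9](=[O:3])c1ccncc1`, C10 is doubly bonded to the ketene carbon C7, and O3 is doubly bonded to the ketone carbon C9. The other, `[CH:2]#[C:1]C`, is propyne, with C1-C2 as its triple bond. One molecule stands on the right: `C[c:1]1[cH:2][c:7](=[O:4])[cH:10][c:9](-c2ccncc2)[o:3]1`, a six-membered ring holding one oxygen atom. O3-C9 drops to a single bond, and O3 is now the ring oxygen. C10-C7 drops to a single bond. C9-C10 rises to a double bond. C1-C2 is a double bond in the product. C1 carries the methyl group, and C2 carries a hydrogen atom. C9 carries the pyridine ring, joined through the ring carbon opposite its nitrogen, and C10 carries a hydrogen atom. C7 carries O4, the oxygen of the carbonyl group. The level is B3LYP-D3(BJ)/def2-SVP in the gas phase, for geometries and harmonic frequencies too; both reaction energies are differences between the separate, relaxed molecules of the two sides, product side less reactant side; throughout this class two molecules become one. In electronic energy the reaction energy is -64.2 kcal/mol, with zero-point energy -58.6 kcal/mol: this step's correction comes to +5.6 kcal/mol. Zero-point energy is what vibrations hold even at absolute zero; where two molecules join, part of their translation and rotation turns into new vibrations, which add to the product side's zero-point energy. Across all classes, over 22,029 computed steps in which two molecules become one (none larger than 28 non-hydrogen atoms), the corrections have their median at +4.5 kcal/mol; +3.4 kcal/mol to +5.6 kcal/mol holds four in five; for a similar step of a class not counted here: add 4.5 kcal/mol to its electronic reaction energy; margin 1.1 kcal/mol. That margin comes from the classes counted, most of them cycloadditions, and holds less often outside them. Within the class, over 277 counted steps, the correction has its median at +5.6 kcal/mol; +5.1 kcal/mol to +6.2 kcal/mol holds four of five; this step's own correction lies inside that range. The class's rule gives a further step's reaction energy with zero-point energy as its electronic reaction energy plus 5.6 kcal/mol, give or take 0.6 kcal/mol (how far that range reaches from its median); such a margin covers the correction alone and says nothing of how accurate either reaction energy is. The coarser rule, worked on this step, gives -59.7 kcal/mol where the calculation has -58.6 kcal/mol: 1.1 kcal/mol apart, inside the coarser rule's margin of 1.1 kcal/mol. The class's rule on this step: -64.2 kcal/mol plus 5.6 kcal/mol gives -58.6 kcal/mol, which is the computed value to the tenth; the nearer estimate is the class's.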